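Drawn step, `N#C[C:9]1=[C:11](C#N)[C@@:8]2(c3ccc(Br)cc3)[CH:5]=[CH:1][C@@H:6]1[CH2:4][CH2:3]2>>N#C[c:9]1[c:11](C#N)[c:8](-c2ccc(Br)cc2)[cH:5][cH:1][cH:6]1.[CH2:4]=[CH2:3]`: a cyano group sits on C9 and another on C11, a para-bromophenyl group sits on C8, and C6 carries one hydrogen.

As drawn, from left to right, this step is a retro-Diels-Alder loss of an alkene from a bicyclooctadiene to an arene.

The reactant `N#C[C:9]1=[C:11](C#N)[C@@:8]2(c3ccc(Br)cc3)[CH:5]=[CH:1][C@@H:6]1[CH2:4][CH2:3]2` has two bridgehead carbons, C8 and C6, with three bridges running between them. One bridge is C11 and C9, joined by a drawn double bond and carrying the two cyano groups. The second is C5 and C1, also joined by a drawn double bond, with one hydrogen on each carbon. The third is the saturated bridge of C3 and C4, two methylene carbons, with C3 attached to C8 and C4 attached to C6. C8 is the substituted bridgehead: its fourth bond goes to the para-bromophenyl ring, whereas C6 has its hydrogen there.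

Two bonds break, C8-C3 and C6-C4, and the drawing shows no bond forming between atoms that were apart. The rest is change of order. C4-C3 rises to a double bond, and those two carbons leave as ethene, `C=C`. In the six-carbon ring of C9, C11, C8, C5, C1 and C6, the bonds C8-C11, C8-C5, C9-C6 and C6-C1 gain double-bond character, while C11-C9 and C1-C5 give up double-bond character. The cyano groups and the para-bromophenyl group stay attached on both sides as drawn. What is new in `N#C[c:9]1[cH:6][cH:1][cH:5][c:8](-c2ccc(Br)cc2)[c:11]1C#N` is the benzene ring: C9 and C11 are neighbouring ring carbons with a cyano group each, C8 is the ring carbon with the para-bromophenyl group, and C5, C1 and C6 each bear one hydrogen.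

In this class one molecule passes through the saddle point; level, geometries and harmonic frequencies: B3LYP-D3(BJ)/def2-SVP, gas phase; both barriers count from the reactant at its lowest located minimum. The energy that vibrations keep at absolute zero, the zero-point energy, differs between starting point and saddle point: that difference is added. The barrier goes from 28.2 kcal/mol in electronic energy to 25.5 kcal/mol with zero-point energy: by -2.7 kcal/mol. 113 reactions of the class are counted: their median correction is -2.7 kcal/mol, and four of five run from -3.0 kcal/mol to -2.5 kcal/mol. A margin of 0.3 kcal/mol around the electronic barrier less 2.7 kcal/mol took in at least four in five of these reactions: keep it for a further reaction. Here: 28.2 kcal/mol less 2.7 kcal/mol leaves 25.5 kcal/mol, against 25.5 kcal/mol computed: 0.0 kcal/mol apart, inside the margin.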